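Two molecules go in and one bridged product comes out: `COC(=O)[c:9]1o[cH:6][cH:5][cH:2]1.FC(F)C[CH:8]=[O:7]>>COC(=O)[C@:9]12O[C@H:6]([CH:5]=[CH:2]1)[C@@H:8](CC(F)F)[O:7]2`. The forecaster thought of the five-membered ring as a diene and of the aldehyde carbonyl group as the partner that adds across it. The step drawn here, read from left to right, is a hetero-Diels-Alder reaction of a diene with a heterodienophile. Partner A is `COC(=O)[c:9]1[cH:2][cH:5][cH:6]o1`, which bears C2, C5, C6 and C9, and partner B is `[O:7]=[CH:8]CC(F)F`, which bears O7 and C8.

I read the drawing atom by atom. C9 carries the ester group and sits next to the ring oxygen. C6 sits on the other side of that oxygen and carries a hydrogen. C8 is the aldehyde carbon and O7 is its oxygen. The chain on C8 ends in two fluorines. In the product C6-C8 is a new bond. C9-O7 is a new bond too. So two bonds form. The ring oxygen stays bonded to C6 and C9, so it ends up as a one-atom bridge. C5-C2 rises to a double bond. C6-C5 drops to a single bond. C2-C9 drops to a single bond. C8-O7 drops to a single bond. This path is the exo one, and the reacting atoms form a ring of six atoms: C6, C5, C2, C9, O7 and C8.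

Back to the forecaster. It reasoned that C8 was the electrophilic end of the carbonyl group. It thought C6 had the larger orbital coefficient of the two end carbons. It reasoned that the ester group would drain the nucleophilicity of C9. It expected a well-developed C6-C8 bond and a long C9-O7 contact at the transition state.

Next it reasoned about the cost of the step. The ring should have to give up its special stabilisation. A simple aldehyde carbonyl should be a poor dienophile without help. The ester group should weaken the donor ability of the diene. The difluoroethyl chain should help the carbon end slightly and do little for the oxygen end. It concluded that these costs would all land in the barrier. The step should release little energy at best. It concluded that the transition state would be central.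

I leave the forecast there and take the calculation item by item. I start at the saddle point. The optimised structure has a single imaginary frequency of 474i cm-1, and the path has a single stage.

I take the carbon-carbon contact now. The calculation has a C6-C8 distance of 1.82 Å at the transition state. The forecast of 2.10 Å for C6-C8 was 0.28 Å too long. The path ends with a C6-C8 distance of 1.57 Å at the product end of the path.

Now the contact on the oxygen side. Here I find a C9-O7 distance of 2.03 Å at the transition state. The forecast of 2.50 Å for C9-O7 was 0.47 Å too long. The path ends with a C9-O7 distance of 1.45 Å at the product end of the path.

Lengths alone will not do, so I want a yardstick: by bond order is meant the Wiberg bond order in the IAO basis, by charge the IAO charge, at B3LYP-D3(BJ)/def2-SVP. For the two new bonds I read C6-C8 with a bond order of 0.63 at the transition state and C9-O7 with a bond order of 0.35. Around the old ring I read C5-C2 with a bond order of 1.64, C6-C5 with a bond order of 1.17 and C2-C9 with a bond order of 1.21. The carbonyl bond stands at C8-O7 with a bond order of 1.31. C6-C8 has covered 66% of the way to its product bond order. C9-O7 has covered 39% of the way to its product bond order. On average the two forming bonds stand at 53% of their change in bond order. I check the imaginary mode as well. Of the stretching of the two forming bonds in the imaginary mode, C6-C8 makes up 58%. Where on the path does the saddle point stand? The blind forecast that the transition state would be central holds: this is a central transition state.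

Now the frontier orbitals of the two partners. The gap from the HOMO of partner A to the LUMO of partner B at B3LYP-D3(BJ)/def2-SVP, 5.5 eV, is smaller than the gap from the HOMO of partner B to the LUMO of partner A at B3LYP-D3(BJ)/def2-SVP, 6.3 eV.

One question remains: how high is the climb? Unless something else is named, an energy here is an electronic energy with zero-point energy at ωB97M-V/def2-TZVP on geometries from B3LYP-D3(BJ)/def2-SVP in the gas phase and a barrier is counted from the separated molecules. I look at the medium next. At B3LYP-D3(BJ)/def2-SVP, in electronic energy, a conductor-like polarizable continuum model of toluene in place of the gas phase moves the barrier, counted from the separated molecules, by 0.9 kcal/mol: the two values count as about the same. At B3LYP-D3(BJ)/def2-SVP, in electronic energy, a conductor-like polarizable continuum model of acetonitrile in place of the gas phase raises the barrier, counted from the separated molecules, by 1.5 kcal/mol. I compare the methods last. With the saddle point and the minima on both sides kept as optimised at B3LYP-D3(BJ)/def2-SVP, the barrier in electronic energy with zero-point energy above the separated molecules in the gas phase comes to 25.9 kcal/mol at B3LYP-D3(BJ)/def2-SVP, 31.6 kcal/mol at B3LYP/6-31G(d), 24.8 kcal/mol at B3LYP-D3(BJ)/6-31G(d), 27.1 kcal/mol at M06-2X/6-311+G(d,p) and 26.7 kcal/mol at ωB97M-V/def2-TZVP. The blind forecast of 32.0 kcal/mol for the barrier in electronic energy with zero-point energy above the separated molecules at ωB97M-V/def2-TZVP//B3LYP-D3(BJ)/def2-SVP in the gas phase was 5.3 kcal/mol too high.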